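`C[C@:5]1([CH:7]=O)[CH:8]=[CH:4][CH:1]=[C:2]1c1ccncc1>>C[C:5]1=[C:2](c2ccncc2)[CH:1]=[CH:4][C@@H:8]1[CH:7]=O`

`C[C@@:5]1([CH:7]=O)[CH:8]=[CH:4][CH:1]=[C:2]1Cl>>C[C:5]1=[C:2](Cl)[CH:1]=[CH:4][C@H:8]1[CH:7]=O`

Taken from left to right as drawn, the one reaction is a [1,5]-sigmatropic shift of an acyl group around a cyclopentadiene ring and so is the other.

A single group separates the two reactions: C2 bears a 4-pyridyl ring in the 4-pyridyl member and a chlorine atom in the chloro member. The left-hand side of each reaction is a five-membered carbon ring with a methyl group and a formyl group on one ring carbon. That carbon is C5, the formyl carbon is C7, and the ring runs on from C5 through C8, C4 and C1 to C2, with double bonds at C8-C4 and C1-C2. The right-hand side is again a five-membered carbon ring. In it, C8 carries the formyl group beside its hydrogen atom. C7-C8 is the new bond and C7-C5 is lost. C5-C2 rises to a double bond and C4-C1 rises to a double bond; C8-C4 drops to a single bond and C1-C2 drops to a single bond. The varied group stands on C2 on both sides. C2 is an end of C5-C2 and of C1-C2 and a direct neighbour of C5, the ring atom bearing C7 on the left-hand side. C2 and C8, the ring atom bearing C7 on the right-hand side, share C5 as a neighbour.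

One definition serves both members: right-hand side less left-hand side, taken between the reactant and the product, each at its lowest located minimum; the structures of reactants and products were optimised once, at B3LYP-D3(BJ)/def2-SVP, and both levels use them; a difference of 1.0 kcal/mol or less is too close to call; above that, the lower reaction energy is the more negative or less positive one; gas phase and electronic energy are common to the four reaction energies. At B3LYP/def2-SVP, -0.2 kcal/mol is computed as the reaction energy of the 4-pyridyl member, -2.4 kcal/mol as that of the chloro member; the difference comes to 2.2 kcal/mol, and the lower value belongs to the chloro member. The 4-pyridyl member's reaction energy at B3LYP-D3(BJ)/def2-SVP amounts to 1.2 kcal/mol, the chloro member's to -1.4 kcal/mol: the chloro member is lower in reaction energy by 2.6 kcal/mol. The difference, the chloro member's reaction energy less the 4-pyridyl member's, is itself a reaction energy: that of a formal exchange, the chloro member's reaction run forwards and the 4-pyridyl member's run backwards. From B3LYP/def2-SVP to B3LYP-D3(BJ)/def2-SVP, +1.4 kcal/mol is the shift of the 4-pyridyl member's reaction energy and +1.0 kcal/mol that of the chloro member's; the difference between the two changes by 0.4 kcal/mol, from -2.2 kcal/mol to -2.6 kcal/mol. From 129 reactions of this class 155 pairs were formed and counted: the median shift of a reaction energy is 0.9 kcal/mol in size, the median change of a difference 0.3 kcal/mol; eight in ten differences change by 0.8 kcal/mol or less; a lower member is named at B3LYP/def2-SVP in 77 pairs; at B3LYP-D3(BJ)/def2-SVP that member stays lower in 66, gives way in none, and the call is too close in 11; this pair is part of that count. For a pair of the class that was not counted, the difference at B3LYP/def2-SVP serves as the estimate at B3LYP-D3(BJ)/def2-SVP, to within 0.8 kcal/mol eight times out of ten; the ranking is kept in 66 of 77 ranked pairs; for a single reaction energy the median shift is 0.9 kcal/mol, two times the difference's 0.3 kcal/mol or more; the 0.8 kcal/mol reflects how the differences scatter, not how accurate either level is. For this pair the rule is off by 0.4 kcal/mol, a miss within the 0.8 kcal/mol that covers eight pairs in ten; the ranking is the same both times: the chloro member lies lower at B3LYP/def2-SVP and at B3LYP-D3(BJ)/def2-SVP.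

How often such an estimate holds was counted on some computed cases of the class; for further cases it may hold less often.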